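Notes to self on this one. The reaction as drawn: `C1OC(=O)[C@H](C1)NC(=O)CC(=O)CCCC[C:7]#[CH:9].[N-:3]=[N+:8]=[N:1]Cc1ccc(cc1)F>>C(C(=O)CC(N[C@H]1CCOC1=O)=O)CCC[c:7]1[cH:9][n:1](Cc2ccc(cc2)F)[n:8][n:3]1`. On the alkyne, C9 carries only its hydrogen, and C7 carries a chain of four methylene groups that runs on to the ketone, then a methylene, the amide and the lactone ring. On the azide, N1 carries the methylene of the fluorobenzyl group, N8 is the central atom, and N3 is the terminal nitrogen.

Read left to right, the step is a cycloaddition of an azide to a terminal alkyne that gives the 1,4-triazole. Energies and coordinates stem from OrbMol v2, a neural network potential. The potential approximates ωB97M-V/def2-TZVPD. Energies and geometries both carry a correction from a small network trained on similar steps at the potential's target DFT level.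

The drawing pairs the atoms: C9-N1 forms and C7-N3 forms, and nothing breaks as drawn. With a chain on C7 and a hydrogen on C9, how do the two new contacts compare at the saddle point? C9-N1 at the saddle point, 2.10 Å, is shorter than C7-N3, 2.19 Å. For scale, the new ring shows a C9-N1 length of 1.35 Å in the path's last minimum and C7-N3 at 1.36 Å at the end of the path.

A note on terms: Wiberg bond orders and charges were taken from GFN2-xTB. How much bonding do the two new contacts have at the saddle point? The pair shows C9-N1 with a bond order of 0.27 at the transition state and C7-N3 with a bond order of 0.26. C9-C7, N1-N8 and N8-N3 all stay in place in the product, inside the ring. What do they look like at the saddle point? The alkyne carbons have C9-C7 with a bond order of 2.58 at the saddle. The azide has N1-N8 with a bond order of 1.48 and N8-N3 with a bond order of 2.08.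

Now the energies, and first the conventions: numbers mean gas-phase electronic energy, measured from the separated molecules.

How high is the climb to this saddle point? The calculation gives a barrier of 13.4 kcal/mol. And where does the whole step come out? For the two sides, the computed figure is a -80.7 kcal/mol reaction energy between the separated, relaxed molecules of the two sides. The barrier belongs to a single initial conformer.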